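`Fc1c(F)c(F)c([C:4]([C:3]2=[C:8]([CH3:6])CCC2)=[O:7])c(F)c1F`

You have a ketone in front of you: a pentafluorophenyl ring sits on the carbonyl carbon C4, and the other substituent on C4 is an alkene carbon of a five-membered carbocycle, as the reaction shows: `Fc1c(F)c(F)c([C:4]([C:3]2=[C:8]([CH3:6])CCC2)=[O:7])c(F)c1F>>Fc1c(F)c(F)c(/[C:4](=[C:3]2\CCC[C:8]2=[CH2:6])[OH:7])c(F)c1F`. As drawn, from left to right, this step is a [1,5] sigmatropic shift of hydrogen from a methyl group, cis to the carbonyl group, to the oxygen of an enone or enal, giving a dienol.

Which atoms do you watch? Start at C4, which carries the carbonyl oxygen O7. Its neighbour C3 is a ring carbon, and C3 is doubly bonded to C8, the next ring atom. The three remaining ring atoms are methylene groups. What sits on C8? A methyl group, C6, and that carbon carries the migrating hydrogen H6 alongside two further hydrogens. Where does H6 go? To O7: the H6-C6 bond breaks and the H6-O7 bond forms. And the bonds in between? Walk the chain from the methyl carbon to the oxygen. C6-C8 rises to a double bond. C8-C3 drops to a single bond. C3-C4 rises to a double bond. C4-O7 drops to a single bond. What is new in `[CH2:6]=[C:8]1CCC/[C:3]1=[C:4](/[OH:7])c1c(F)c(F)c(F)c(F)c1F`? C6 is a methylene end with two hydrogens, C4 bears a hydroxyl group through O7, and the two new double bonds stand on the neighbouring ring atoms C8 and C3, each reaching outside the ring.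

The geometries come from B3LYP-D3(BJ)/def2-SVP; the barriers, electronic energies in the gas phase, count from the reactant at its lowest located minimum. +1.0 kcal/mol: by so much this step's barrier moves from M06-2X/def2-TZVP, 30.1 kcal/mol, to ωB97M-V/def2-TZVP, 31.1 kcal/mol. For that change the class's median is +0.5 kcal/mol over 225 steps computed alike; eight of ten lie between +0.2 kcal/mol and +0.8 kcal/mol; this step lies over the upper end of that span. The barrier at ωB97M-V/def2-TZVP of a next step computed alike is estimated by its barrier at M06-2X/def2-TZVP with the class's median added, give or take 0.3 kcal/mol: no fewer than eight of ten counted steps lay within the allowance. This step's own two misses: 1.0 kcal/mol with nothing added, 0.5 kcal/mol with the median added (30.6 kcal/mol against 31.1 kcal/mol); the second is outside the allowance. This step is itself among the 225 steps counted.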